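In the labelled reaction `CC(=O)[CH:7]=[N+:5]=[N-:4].C[C:8](C=O)=[CH2:1]>>CC(=O)[C@@H:7]1[N:5]=[N:4][CH2:1][C@:8]1(C)C=O`, an acetyl group sits on C7 of the diazo compound, and a methyl group and a formyl group sit on C8 of the alkene. As drawn, from left to right, this step is a 1,3-dipolar cycloaddition of a diazo compound to an alkene. C7 carries one hydrogen beside the acetyl group, and the carbonyl carbon of that group is bonded directly to C7. C7 is joined to N5 by a double bond, and N5 to the terminal nitrogen N4 by another; as drawn, N5 bears a positive formal charge and N4 a negative one. These three atoms make up a chain, and each end of it is a point of attachment. In the alkene, C8 bears no hydrogen: its substituents are the methyl group and the formyl group, whose carbonyl carbon is bonded directly to C8. The other alkene carbon, C1, is a methylene end with two hydrogens and no further substituent. Two bonds form. C7-C8 is a new bond between the two carbons that carry the carbonyl-bearing groups, and N4-C1 is a new bond between the terminal nitrogen and the methylene end. C7-N5 drops to a single bond, and C8-C1 drops to a single bond. Between N5 and N4 the drawing shows a double bond on both sides of the arrow, and the formal charges on these two atoms are absent from the product. The product holds a ring of five atoms, with C7, N5, N4, C1 and C8 in that order around it. C7 keeps its hydrogen and its acetyl group. C8 keeps its methyl and formyl groups and is now bonded to four carbons, and C1 is a ring methylene. The acetyl and formyl groups therefore stand on neighbouring ring atoms. Both C7 and C8 are stereocentres, and the drawing fixes the configuration of each. At the saddle point, the reacting atoms form a ring of five atoms. Energies are electronic, at B3LYP-D3(BJ)/def2-SVP in the gas phase, counted from the complex of the two partners; how far a bond has come means the share made of its change in Wiberg bond order between the path's two ends. 21.1 kcal/mol is the barrier, -13.6 kcal/mol the reaction energy. The saddle point has C7-C8 at 2.31 Å (bond order 0.31) and N4-C1 at 2.01 Å (bond order 0.46). The 657 steps of its class, computed alike, have a median of 34% for how far the two forming bonds have come at the saddle point, and eight of ten lie between 27% and 39%; here it is 39% on the mean: this step lies at the upper edge of that span. These steps split at their median reaction energy, -23.3 kcal/mol: the more downhill half has its saddle points at a median of 32%, the other half at 37%: in this class the bonds have come less far at the saddle points of the more downhill steps; this step is of the less downhill half. Its class beside two others computed alike, in the order of their median reaction energies; each gives that median and the median of how far the bonds have come at the saddle points: a 1,3-dipolar cycloaddition of a sulfine (a thiocarbonyl oxide) to an alkyne, 405 steps: -57.5 kcal/mol, 30%; this step's class, 657 steps: -23.3 kcal/mol, 34%; a [2+2] cycloreversion of a cyclobutanone to a ketene and an alkene, 32 steps: +22.7 kcal/mol, 52%. For steps of this kind the more reliable ωB97M-V/def2-TZVP puts the reaction energy about 8 kcal/mol lower than B3LYP-D3(BJ)/def2-SVP does, which would make it about -22 kcal/mol for this step. At ωB97M-V/def2-TZVP the median reaction energy for this step's class would be about -31 kcal/mol in place of -23.3 kcal/mol. At ωB97M-V/def2-TZVP the median reaction energy for the 1,3-dipolar cycloaddition of a sulfine to an alkyne would be about -50 kcal/mol in place of -57.5 kcal/mol.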